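`O=[C:2]1[CH2:1][CH2:9][C@@H:5]1OC(F)(F)F`

Which bonds have to be made and broken among C1, C2, C5 and C9 in `O=[C:2]1[CH2:1][CH2:9][C@@H:5]1OC(F)(F)F>>O=[C:2]=[CH2:1].FC(F)(F)O[CH:5]=[CH2:9]`? The step drawn here, read from left to right, is a [2+2] cycloreversion of a cyclobutanone to a ketene and an alkene.

What is the starting molecule? The cyclobutanone `O=[C:2]1[CH2:1][CH2:9][C@@H:5]1OC(F)(F)F` has a ring of four carbons: C2 is bonded to C1, C1 to C9, C9 to C5, and C5 back to C2.

What does each ring atom carry? C2 is the carbonyl carbon and bears an exocyclic oxygen as a double bond. C1 and C9 are methylene carbons, with two hydrogens each. C5 bears one hydrogen and the trifluoromethoxy group, attached through that group's oxygen, and it is the one stereocentre of the molecule as drawn.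

Which ring bonds are lost? Two bonds break: C1-C9 and C5-C2. These two bonds share no atom, so the ring opens into two units of two carbons each, one made of C1 and C2, the other of C9 and C5. No bond forms between atoms that are unconnected in the reactant, and no hydrogen changes its carbon.

What is new on the right-hand side? In the ketene `O=[C:2]=[CH2:1]`, C1-C2 rises to a double bond, and C2 now bears two double bonds, one to C1 and one to oxygen. In the alkene `FC(F)(F)O[CH:5]=[CH2:9]`, C9-C5 rises to a double bond, with C9 as a methylene end and C5 bearing its hydrogen and the trifluoromethoxy group, and the stereocentre is gone.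

Counted from the reactant at its lowest located minimum: electronic energies, gas phase, geometries from B3LYP-D3(BJ)/def2-SVP throughout. Between B3LYP-D3(BJ)/def2-SVP and ωB97M-V/def2-TZVP this step's barrier moves by +4.6 kcal/mol: from 52.3 kcal/mol to 56.9 kcal/mol. The class's own record, 41 steps computed alike: a median move of +5.6 kcal/mol, eight of ten from +4.2 kcal/mol to +8.9 kcal/mol: this step lies inside that span. A next step of this class computed alike: its barrier at B3LYP-D3(BJ)/def2-SVP plus the class's median, give or take 3.3 kcal/mol, is what to expect at ωB97M-V/def2-TZVP: it held in eight of ten or more of these steps. For this step the sum is 57.9 kcal/mol and the barrier at ωB97M-V/def2-TZVP 56.9 kcal/mol: 1.0 kcal/mol apart, within the allowance.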